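The reactant side is a five-membered ring with two neighbouring nitrogens, one bearing a methyl group, and a second methyl group on the ring carbon next to the other nitrogen. The whole change is `C[n:1]1[n:7][c:3]([CH3:9])[cH:5][cH:2]1>>C[N:1]=[CH:2][CH:5]=[C:3]=[N:7][CH3:9]`. The product is an open chain with a methyl-capped nitrogen at each end. As drawn, N1-N7 breaks, C3-C9 breaks and C9-N7 forms.

In e, and in the order reactant end of the path, transition state, product end, the labelled atoms bear these IAO charges, at B3LYP-D3(BJ)/def2-SVP: C9 -0.40, -0.30, -0.27; C3 0.09, 0.23, 0.24; C5 -0.25, -0.37, -0.32; C2 -0.10, 0.04, 0.04; N1 0.04, -0.32, -0.30; N7 -0.27, -0.18, -0.19.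

N1 is the ring nitrogen that carries the methyl group, bonded to N7 on one side and to C2 on the other; on the way to the transition state N1 has become more negative by 0.36 e: the largest such shift among the labelled atoms. C2 is the ring carbon with a hydrogen next to N1, and C3 is the ring carbon that holds the methyl group C9; the two largest shifts toward positive charge among the labelled atoms on the way to the transition state are C2's and C3's: 0.14 e and 0.14 e. Most of the shift in charge on the labelled atoms is done by the transition state.

Once more in the order reactant end of the path, transition state, product end, the bonds that change have these Wiberg orders (IAO basis, at B3LYP-D3(BJ)/def2-SVP): C9-N7 0.01, 0.41, 1.00; C3-C9 1.03, 0.64, 0.01; N1-N7 1.21, 0.08, 0.03; C5-C3 1.32, 1.44, 1.64; C3-N7 1.51, 1.74, 2.14; C2-C5 1.51, 1.14, 1.10; N1-C2 1.27, 1.80, 1.84.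

N1-N7 is the link between the two ring nitrogens, and C3-C9 ties the migrating methyl group to the ring; at the transition state N1-N7, which breaks, has gone through 96% of its change in bond order, the most among the bonds that form or break, and C3-C9, which breaks, through 38%, the least. Reactant end of the path, transition state, product end: in that order, the sum of the Wiberg orders of the changing bonds that end at one atom: N1 (N1-N7 and N1-C2): 2.48, 1.88, 1.87, the transition state's neither the lowest nor the highest of the three by as much as 0.10; C2 (C2-C5 and N1-C2): 2.78, 2.94, 2.94, the transition state's neither the lowest nor the highest of the three by as much as 0.10; C3 (C3-C9, C5-C3 and C3-N7): 3.86, 3.82, 3.79, all three within 0.10 of each other.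

For opening the ring at N1-N7 and passing the methyl group C9 from C3 to N7 in the same step, the calculation gives a barrier of 92.0 kcal/mol in electronic energy above the minimum at the reactant end of the path at ωB97M-V/def2-TZVP//B3LYP-D3(BJ)/def2-SVP in the gas phase.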